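The phenyl member: `C=C[C:7]#[N+:3][O-:5].CN(c1ccccc1)[C:8]#[N:4]>>C=C[c:7]1[n:3][o:5][c:8](N(C)c2ccccc2)[n:4]1`

The ethyl member: `C=C[C:7]#[N+:3][O-:5].CCN(C)[C:8]#[N:4]>>C=C[c:7]1[n:3][o:5][c:8](N(C)CC)[n:4]1`

The pair shown is made of two reactions of a single class: each time, from left to right as drawn, a 1,3-dipolar cycloaddition of a nitrile oxide to a cyano group.

One group separates the two reactions: a phenyl ring in the phenyl member, an ethyl group in the ethyl member. On the left-hand side of each stands the same nitrile oxide, with C7 joined to N3 by a triple bond, N3 joined to O5, and a vinyl group on C7. Beside it stands a cyano compound, with C8 triple-bonded to N4 and attached to an amine nitrogen that bears the varied group. The right-hand side of each is one molecule, built around a five-membered ring that runs C7, N3, O5, C8, N4. For both members, two bonds are new on that side, C7-N4 and O5-C8, and they close the ring. No link between two atoms is gone outright. The triple bonds C7-N3 and N4-C8 are gone as triple bonds, each now a ring bond, and the positive charge on N3 and the negative charge on O5 have left the drawing. The varied group stands on the amine nitrogen on both sides. That nitrogen is next to C8, so the varied group sits one atom further off from C8, and further still from the other atoms whose bonds change.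

The structures of reactants and products were optimised once, at B3LYP-D3(BJ)/def2-SVP, and their harmonic frequencies come from that level too; a reaction energy is, for both members, the difference between the separate, relaxed molecules of the two sides, left-hand side subtracted from right-hand side; the reaction energies compared come from the single level B3LYP-D3(BJ)/def2-SVP, for the gas phase; reaction energies are ranked with their signs, the more negative being the lower, and not ranked at 1.0 kcal/mol or less apart; free energy is meant at 298.15 K, with each molecule as an ideal gas at 1 atm; both reactions join two molecules into one; the entropy lost with the free motion of two molecules enters only the free energy, with a plus sign. In electronic energy the phenyl member shows a reaction energy of -61.0 kcal/mol, the ethyl member one of -64.9 kcal/mol: a difference of 3.9 kcal/mol, and the ethyl member lies lower. The phenyl member has a reaction energy of -42.8 kcal/mol in free energy, the ethyl member one of -46.6 kcal/mol; the ethyl member's reaction energy is the lower of the two, by 3.8 kcal/mol. The difference, the ethyl member's reaction energy less the phenyl member's, is itself a reaction energy: that of a formal exchange, the ethyl member's reaction run forwards and the phenyl member's run backwards. As the kind of energy changes, the phenyl member's reaction energy shifts by +18.2 kcal/mol, the ethyl member's by +18.3 kcal/mol; the difference reads -3.9 kcal/mol in electronic energy and -3.8 kcal/mol in free energy and so changes by 0.1 kcal/mol. In this class, where 60 pairs of 45 reactions are counted, signs aside, the median is 17.7 kcal/mol for a reaction energy's shift and 0.5 kcal/mol for a difference's change, and 1.3 kcal/mol bounds the change in eight pairs out of ten; ranking is possible in electronic energy for 39 pairs: in free energy the ranking comes out the same in 31, opposite in none, too close to call in 8; the pairs counted for the class include this pair. On a further pair from this class, take the difference as it stands in electronic energy and use that value in free energy: eight pairs out of ten stay within 1.3 kcal/mol; of the 39 ranked pairs the ranking survives in 31; single reaction energies are shifted at least twice as much, 17.7 kcal/mol against 0.5 kcal/mol in the median; the accuracy of the harmonic treatment is not what these counts test. This pair: a change of 0.1 kcal/mol in the difference, within the 1.3 kcal/mol that covers eight pairs in ten; the ethyl member stays the lower member, in electronic energy and in free energy.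

How often such an estimate holds was counted on some computed cases of the class; for further cases it may hold less often.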